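In `CC(=O)OCc1cccc[c:2]1[N+:9]#[C-:7]>>CC(=O)OCc1cccc[c:2]1[C:7]#[N:9]`, C2-C7 forms and C2-N9 breaks. As drawn, from left to right, this step is a rearrangement of an isocyanide to a nitrile. Both of these bond changes belong to the same step.

The starting material is `[C-:7]#[N+:9][c:2]1ccccc1COC(C)=O`. Its core is a benzene ring of six carbons, and two neighbouring ring carbons carry substituents. One of these two is C2. It holds the isocyano group through N9, and the outer end of that group is C7, which is bonded to N9 alone. As drawn, a triple bond joins these two atoms, N9 bears a formal positive charge and C7 a formal negative charge.

The ring carbon next to C2 on one side carries the second substituent. This begins with a methylene carbon, bonded to the ring and to an ester oxygen. That oxygen is bonded in turn to a carbonyl carbon, which bears a methyl group, so the side chain is an acetate ester of a benzylic alcohol. The ring carbon next to C2 on the other side carries a hydrogen, as do the three ring carbons beyond it.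

The product is `CC(=O)OCc1cccc[c:2]1[C:7]#[N:9]`. It has the same ring and the same ester side chain on the neighbouring carbon, and C2 now holds a cyano group through C7. N9 has become the outer end of the group, bonded to C7 alone. A triple bond still joins these two atoms, and the product is drawn with no formal charges.

The step therefore comes down to one exchange: C2 gives up N9 as its partner and takes C7. The two atoms of the group swap places relative to the ring. The methylene carbon, the ester oxygen, the carbonyl carbon and the methyl group keep the same connections on both sides of the reaction.

Where does the saddle point lie between these two structures, how far have C2-C7 and C2-N9 come there, and where does this step stand among others of its class?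

A bond's progress is the share made of its change in Wiberg bond order from end to end of the path; the energies, electronic, in the gas phase, at B3LYP-D3(BJ)/def2-SVP, count from the minimum at the reactant end of the path. The step has a barrier of 41.8 kcal/mol and a reaction energy of -19.1 kcal/mol. At the saddle point C2-C7 measures 1.64 Å (bond order 0.68) and C2-N9 measures 1.78 Å (bond order 0.45). 60%: so far, on the mean, the two forming and breaking bonds have come at the saddle point; over 195 steps of the class, computed alike, the median is 61%, and the middle eight tenths run from 53% to 62%: this step lies inside that span. Three classes, computed alike and ordered by their median reaction energies, each with that median and, behind it, the median of how far the bonds have come at its saddle points: a 1,3-dipolar cycloaddition of an azomethine ylide to an alkyne, 123 steps: -67.2 kcal/mol, 21%; this step's class, 195 steps: -19.3 kcal/mol, 61%; a loss of carbon monoxide from a pyrrole-2,3-dione to an imidoylketene, 49 steps: +39.7 kcal/mol, 75%. At the more reliable ωB97M-V/def2-TZVP the median reaction energy for the loss of carbon monoxide from a pyrrole-2,3-dione to an imidoylketene would be about +31 kcal/mol in place of +39.7 kcal/mol.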